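What happens to the bonds in the step `CC(C)(Cl)[C:3]#[CH:6].C[S:2][OH:4]>>CC(C)(Cl)[C:3](=[CH2:6])[S@@:2](C)=[O:4]`, and how high is its barrier? C6-H4 and C3-S2 have to form, and O4-H4 has to break. As drawn, from left to right, this step is a syn addition of a sulfenic acid to an alkyne over five centres, giving the vinyl sulfoxide. Partner A is `[CH:6]#[C:3]C(C)(C)Cl`, which bears C3 and C6, and partner B is `C[S:2][OH:4]`, which bears S2, O4 and H4. The triple bond between C3 and C6 is drawn as a double bond in the product, and the sulfur-oxygen bond is drawn double there as well. C6 carries one hydrogen. C3 carries a carbon with a chlorine and two methyl groups. S2 carries a methyl group and O4, and O4 carries H4. In the product, the former H4 is bonded to C6, and S2, still bonded to O4, is bonded to C3. Both new bonds therefore end on the two carbons of the triple bond, one on each.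

The open questions are these. Which partner gives electrons to the other? How far has each bond come at the saddle point? How high is the climb, and where does the step end?

For the direction of electron flow, the gap from the HOMO of partner A to the LUMO of partner B at B3LYP-D3(BJ)/def2-SVP, 7.5 eV, is larger than the gap from the HOMO of partner B to the LUMO of partner A at B3LYP-D3(BJ)/def2-SVP, 5.8 eV. The bond orders are of Wiberg's kind, in the IAO basis and the charges are IAO charges, at B3LYP-D3(BJ)/def2-SVP. The calculation finds that partner B has given up 0.16 e of charge at the transition state and partner A has taken up 0.16 e of charge at the transition state. On the reacting atoms, sulfur shows S2 with a charge of 0.33 e at the reactant end of the path and S2 with a charge of 0.60 e at the transition state. The terminal carbon shows C6 with a charge of -0.23 e at the reactant end of the path and C6 with a charge of -0.34 e at the transition state.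

Next comes the geometry of the saddle point. The optimised structure has lengths of 1.44 Å for C6-H4 and 2.43 Å for C3-S2 and 1.16 Å for O4-H4. The ends of the path offer the yardstick, with an O4-H4 distance of 0.98 Å at the reactant end of the path, a C6-H4 distance of 1.10 Å at the product end of the path and a C3-S2 distance of 1.86 Å. Bond orders put a measure on each change. The bond order of C6-H4 at the transition state, 0.37, and that of C3-S2, 0.35, are about the same. On the oxygen side of H4, the structure has an O4-H4 bond order of 0.51 at the transition state. The carbon pair of the triple bond shows a C6-C3 bond order of 2.36. The three forming and breaking bonds have made 40% of their change in bond order on average, with a synchronicity of 0.97 at the transition state. What of H4 in transit? O4-H4 and C6-H4 are about equally far along at the transition state, and along the path O4-H4 and C6-H4 change together. Where on the path does the saddle point lie? The saddle point is early, and the path runs in one stage.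

Now the energies. Unless something else is named, an energy here is an electronic energy at ωB97M-V/def2-TZVP on geometries from B3LYP-D3(BJ)/def2-SVP in the gas phase and a barrier is counted from the separated molecules. The climb comes out as a 12.8 kcal/mol barrier at ωB97M-V/def2-TZVP//B3LYP-D3(BJ)/def2-SVP in the gas phase, in electronic energy, above the separated molecules. And where does the step end? It ends with a -31.4 kcal/mol reaction energy at ωB97M-V/def2-TZVP//B3LYP-D3(BJ)/def2-SVP in the gas phase, in electronic energy, between the separate, relaxed molecules of the two sides.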